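In `[CH2:6]=[O+:5][O-:4].C[Si](C)(C)O[CH:3]=[CH2:1]>>C[Si](C)(C)O[C@H:3]1[CH2:6][O:5][O:4][CH2:1]1`, which bonds are made and which are lost between the labelled atoms, what stands at each reacting atom, and where does this step stand in its class?

As drawn, from left to right, this step is a 1,3-dipolar cycloaddition of a carbonyl oxide to an alkene.

Two bonds form, C6-C3 and O4-C1, each joining an end of the carbonyl oxide to an end of the alkene. C6-O5 drops to a single bond, and C3-C1 drops to a single bond. On the left stands the carbonyl oxide `[CH2:6]=[O+:5][O-:4]`, a chain of three heavy atoms: C6 is a methylene carbon doubly bonded to the middle atom O5, which bears a formal positive charge, and the terminal oxygen O4 is singly bonded to O5 and bears a formal negative charge. Beside it stands the alkene `[CH2:1]=[CH:3]O[Si](C)(C)C`: C3 carries one hydrogen and the trimethylsiloxy group, and C1 is a methylene end with two hydrogens. On the right stands the neutral product `C[Si](C)(C)O[CH:3]1[CH2:6][O:5][O:4][CH2:1]1`, a five-membered ring of three carbons and two oxygens, with its atoms in the order C3, C6, O5, O4, C1. The ring carbon C3 bears the trimethylsiloxy group and is bonded to the methylene carbons C6 and C1. The formal charges of O5 and O4 are gone from the product.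

The comparison is of electronic energies in the gas phase; both levels are run on one set of geometries, from B3LYP-D3(BJ)/def2-SVP; by reaction energy is meant the difference between the separate, relaxed molecules of the two sides. This step's reaction energy is -59.0 kcal/mol at B3LYP/def2-SVP and -64.9 kcal/mol at B3LYP-D3(BJ)/def2-SVP: the reaction energy shifts by -5.9 kcal/mol. In this class, with 241 steps counted, the median shift is -5.2 kcal/mol and eight of ten fall between -6.5 kcal/mol and -4.5 kcal/mol; this step is among those counted and lies inside that span. Given a further step of the class, its reaction energy at B3LYP/def2-SVP less 5.2 kcal/mol stands for the one at B3LYP-D3(BJ)/def2-SVP, usually to within 1.3 kcal/mol, that span's farthest reach from its median; the margin tells how well the one level can stand in for the other in this class, not how accurate either is. Applied to this step, the rule turns -59.0 kcal/mol into -64.2 kcal/mol (less 5.2 kcal/mol), where B3LYP-D3(BJ)/def2-SVP gives -64.9 kcal/mol; the difference, 0.7 kcal/mol, is inside the margin.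

How often such an estimate holds was counted on some computed cases of the class; for further cases it may hold less often.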